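I begin with the drawing: `C1[C@@H]2c3[c:7]c(OC[CH:6]=[CH2:3])ccc3C[C@]32[C@H](C)[C@H]3N(C1)CC=C>>[CH2:3][C@@H:6]1[c:7]2c(OC1)ccc1C[C@]34[C@H](CCN(CC=C)[C@@H]4[C@H]3C)c12`. C7 is the aromatic carbon with the open valence. On one side it has the ring carbon that carries the oxygen. On the other side it has the ring carbon joined to the saturated ring system. The oxygen carries a methylene, and that methylene carries C6. C6 is double-bonded to the terminal carbon C3. A second allyl group sits on the ring nitrogen, and I see it unchanged on both sides of the drawing. Read left to right, the step is a five-membered ring closure by an aryl radical on an allyl group.

Now I list the changes. One bond forms: C6-C7. Nothing breaks as drawn. C3-C6 falls to a single bond, and C3 ends up as a methylene carrying the open valence. I have four questions. How far apart are C6 and C7 in the transition state? What has happened to the double bond there? What is the barrier? Where does the step finish?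

I take the geometry now. In the reactant, the double bond appears as C3-C6 at 1.32 Å at the reactant end of the path. For the forming bond I find C6-C7 measuring 2.30 Å in the transition structure, alongside C3-C6 at 1.35 Å at the transition state. The closed ring has C6-C7 of length 1.52 Å at the path's product end, alongside C3-C6 at 1.48 Å at the path's product end.

I move on to the energies. Here, counting starts at the path's first minimum, in gas-phase free energy (298 K and 1 atm, low modes treated after Grimme). The origin of the coordinates and energies is the neural network potential OrbMol v2. I write down the climb: the calculation yields a barrier of 3.4 kcal/mol. The step finishes with a -31.6 kcal/mol reaction energy from start to end of the path. One initial conformer lies behind the barrier. The potential was trained to match ωB97M-V in def2-TZVPD.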